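The forecaster could see the drawn structures and the two bonds that change; it could see no number of the calculation.

The reaction as drawn is `c1ccccc1/C=C/C[N:4]1CCC(CC1)C(Nc1cccc(c1)C(F)(F)F)=O.[CH3:1][Br:2]>>O=C(Nc1cccc(C(F)(F)F)c1)[C@H]1CC[N@@+:4](C/C=C/c2ccccc2)([CH3:1])CC1.[Br-:2]`. In kind, the step is a halide displacement at carbon by a tertiary amine. N4 is a ring nitrogen and bears a chain that ends in a phenyl ring. The bond N4-C1 forms and C1-Br2 breaks. The product is an ammonium cation beside a bromide anion.

What should the barrier be, and what lengths should the two bonds have? The forecaster reasoned that two neutral molecules would have to pay for separating charge. It reasoned that only the attraction between the ions and the polarisability of the large cation would offset that cost. It also expected a free energy cost for joining two species into one at standard pressure. The forecaster concluded that the barrier would hold both costs.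

The forecaster judged the transition state to be late because the ion pair would be poorly stabilised. It expected C1-Br2 to be stretched well beyond its normal length. It expected N4-C1 to be fairly close to bonding and clearly longer than the finished bond.

What is the barrier, then? Both energies and geometries were produced by OrbMol v2, which is a neural network potential. Throughout, barriers count from the separate molecules, in gas-phase free energy (low modes treated after Grimme, 298 K, 1 atm), unless said otherwise. For the step drawn, the calculation arrives at a barrier that comes to 34.2 kcal/mol. The blind forecast of 26.0 kcal/mol for the barrier was 8.2 kcal/mol too low. The path was followed from a single starting conformer.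

How far have the two bonds changed at the transition state? Charges and Wiberg bond orders stem from GFN2-xTB. Take the bond to nitrogen first. The product has N4-C1 at 1.50 Å at the path's product end. The saddle point carries N4-C1 with a bond order of 0.38 at the saddle point. Its geometry shows N4-C1 at 1.95 Å in the transition structure. The forecast of 2.03 Å for N4-C1 was 0.08 Å too long.

What of the bond to bromine? The reactant has C1-Br2 at 1.94 Å at the reactant end. The saddle point carries C1-Br2 with a bond order of 0.57 at the saddle. The optimised structure shows C1-Br2 measuring 2.45 Å in the transition state. The guess of 2.47 Å for C1-Br2 ended up 0.02 Å too long. The potential aims to copy ωB97M-V/def2-TZVPD.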